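What sits at the reacting atoms can be read straight off the drawing: `COC(=O)[CH-:1][N+:6](=O)[O-].CC[C:5](=[CH2:9])[CH:3]=[O:2]>>CC/[C:5]([CH2:9][C@H:1](C(=O)OC)[N+:6](=O)[O-])=[CH:3]\[O-:2]`. C1 carries the formal negative charge, a nitro group through N6, an ester group and one hydrogen. C9 is a methylene end, doubly bonded to C5, and C5 bears an ethyl group and C3, the carbon of an aldehyde whose oxygen is O2. Partner A is `COC(=O)[CH-:1][N+:6](=O)[O-]`, which bears C1 and N6, and partner B is `[CH2:9]=[C:5]([CH:3]=[O:2])CC`, which bears O2, C3, C5 and C9. The step drawn here, read from left to right, is a conjugate addition to an unsaturated carbonyl compound.

What has to change? C1-C9 forms. C9-C5 drops to a single bond, C5-C3 rises to a double bond and C3-O2 drops to a single bond, and O2 carries the negative charge in the product.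

What could the structures alone lead one to expect for the new bond and the height of the step? The forecaster reasoned that the carbanion at C1 would be rather unreactive because its charge would be spread over the nitro oxygens and the ester carbonyl. It thought that part of this spread would have to be given up as the new bond forms. The acceptor was expected to be a good one, with only hydrogens on C9 and an aldehyde beside the alkene. The forecaster argued that the product enolate would be less stabilised than the starting anion, and it concluded that the forming bond should already be fairly short at the transition state. It expected the cost of bringing two molecules together to add to the barrier.

Those are arguments, and each needs a number. How long is the new bond at the saddle point? The optimised structure has C1-C9 measuring 1.96 Å at the transition state, and the path ends with C1-C9 measuring 1.57 Å at the product end of the path. The blind forecast of 2.10 Å for C1-C9 at the transition state was 0.14 Å too long, which counts as a hit.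

A distance alone leaves open how much bonding is there, and a measure is needed: by bond order is meant the Wiberg bond order in the IAO basis, by charge the IAO charge, at B3LYP-D3(BJ)/ma-def2-SVP (with p functions on hydrogen). For the new bond, C1-C9 has made 54% of its change in bond order at the transition state, with a C1-C9 bond order of 0.50. What of the atoms of partner B? The same structure has a C9-C5 bond order of 1.36, a C5-C3 bond order of 1.31 and a C3-O2 bond order of 1.54. And where on the path does all this lie? This is a central transition state.

Which partner gives the electrons? The gap from the HOMO of partner B to the LUMO of partner A at B3LYP-D3(BJ)/ma-def2-SVP (with p functions on hydrogen), 6.1 eV, is larger than the gap from the HOMO of partner A to the LUMO of partner B at B3LYP-D3(BJ)/ma-def2-SVP (with p functions on hydrogen), 4.0 eV. For the carbon of partner A there is a charge of -0.27 e on C1 at the reactant end of the path and a charge of -0.17 e on C1 at the transition state. For the attacked carbon there is a charge of -0.24 e on C9 at the reactant end of the path and a charge of -0.21 e on C9 at the transition state.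

How high is the step? The answer depends on what is counted, and the convention is this: what follows is free energy (low modes after Grimme, 1 M) at ωB97M-V/def2-TZVP on geometries from B3LYP-D3(BJ)/ma-def2-SVP (with p functions on hydrogen) in a conductor-like polarizable continuum model of dimethyl sulfoxide wherever nothing else is named, with each barrier counted from the separated molecules; the geometries were optimised in that medium too. The climb comes out as a barrier in free energy (low modes after Grimme, 1 M) above the separated molecules at ωB97M-V/def2-TZVP//B3LYP-D3(BJ)/ma-def2-SVP (with p functions on hydrogen) in a conductor-like polarizable continuum model of dimethyl sulfoxide that comes to 22.7 kcal/mol. The blind forecast of 15.0 kcal/mol for the barrier in free energy (low modes after Grimme, 1 M) above the separated molecules at ωB97M-V/def2-TZVP//B3LYP-D3(BJ)/ma-def2-SVP (with p functions on hydrogen) in a conductor-like polarizable continuum model of dimethyl sulfoxide was 7.7 kcal/mol too low.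

What does it cost to bend each partner into shape, and what is paid back? In electronic energy, the 7.6 kcal/mol of electronic energy to distort partner A, the 12.2 kcal/mol of electronic energy to distort partner B and the electronic interaction energy of -12.7 kcal/mol between them add up to the barrier of 7.1 kcal/mol in electronic energy above the separated molecules at B3LYP-D3(BJ)/ma-def2-SVP (with p functions on hydrogen) in a conductor-like polarizable continuum model of dimethyl sulfoxide.

One question remains: where does the step end? In free energy, the calculation closes it with an 11.9 kcal/mol reaction energy in free energy (low modes after Grimme, 1 M) between the separate, relaxed molecules of the two sides at ωB97M-V/def2-TZVP//B3LYP-D3(BJ)/ma-def2-SVP (with p functions on hydrogen) in a conductor-like polarizable continuum model of dimethyl sulfoxide.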